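Student: When acetate meets the benzylic bromide, what happens along the way from the pair to the ester, and how high is the climb?

Let us start with what the drawings show. The anion is `C[C:2](=O)[O-:9]`: O9 carries the formal negative charge and is bonded to C2, which also holds a methyl group and a doubly bonded oxygen. The other molecule is `N#Cc1ccc([CH2:1][Br:8])cc1`. Its reacting carbon, C1, is a methylene group with two hydrogens, bonded on one side to Br8 and on the other to a benzene ring. A cyano group sits on that ring at the position opposite the methylene group. The products are the ester `C[C:2](=O)[O:9][CH2:1]c1ccc(C#N)cc1` and the free anion `[Br-:8]`. Reading one side against the other, O9-C1 forms and C1-Br8 breaks. The negative charge that was drawn on O9 ends up drawn on Br8.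

That leaves several things open. How many stages does the path have? Where on it does the transition state lie? How far has each of the two bonds come at a given point? And how high is the barrier?

Two conventions are needed for what follows. On words, by bond order is meant the Wiberg bond order in the IAO basis, by charge the IAO charge. On energies, the level is B3LYP-D3(BJ)/ma-def2-SVP (with p functions on hydrogen) in a conductor-like polarizable continuum model of acetonitrile and the energies are given in electronic energy, unless something else is named; a barrier is counted from the complex of the two partners; the geometries were optimised in that medium too.

As to the overall form, the path has a single stage.

Now walk along it from the reactant end, and look at C1 and its two neighbours, the oxygen that arrives and the bromine that leaves. In the calculation, at 3% of the stretch of the path in which the bonds change the electronic energy at B3LYP-D3(BJ)/ma-def2-SVP (with p functions on hydrogen) in a conductor-like polarizable continuum model of acetonitrile is 5.1 kcal/mol above the complex of the two partners, with O9-C1 at 2.63 Å (bond order 0.04), C1-Br8 at 2.08 Å (0.86).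

Next, ask where the top of the profile is. On this path the transition state comes at 41% of the stretch of the path in which the bonds change, and judged by how far the bond changes have come, the transition state is early.

You may also want to know where each bond passes the midpoint of its own change. For the bond to bromine, C1-Br8 reaches half of its change at 43% of the stretch of the path in which the bonds change. For the bond to oxygen, O9-C1 reaches half of its change at 61% of that stretch.

Beyond the top, look at the same three atoms again, now toward the product end. The computed path shows that at 78% of the stretch of the path in which the bonds change the electronic energy at B3LYP-D3(BJ)/ma-def2-SVP (with p functions on hydrogen) in a conductor-like polarizable continuum model of acetonitrile is 1.0 kcal/mol below the complex of the two partners, with O9-C1 at 1.77 Å (bond order 0.65), C1-Br8 at 2.82 Å (0.11).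

What remains is your question about the height. For this step the geometry's own level yields a barrier in electronic energy above the complex of the two partners at B3LYP-D3(BJ)/ma-def2-SVP (with p functions on hydrogen) in a conductor-like polarizable continuum model of acetonitrile that comes to 10.0 kcal/mol. A second energy evaluation on the same geometries gives a barrier in electronic energy above the complex of the two partners at ωB97M-V/def2-TZVP//B3LYP-D3(BJ)/ma-def2-SVP (with p functions on hydrogen) in a conductor-like polarizable continuum model of acetonitrile that comes to 13.6 kcal/mol.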